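`[Au+:1]<-1(<-[P:4](C(C)(C)C)(c2ccccc2-c2ccccc2)C(C)(C)C)<-[C:5](#[C:2]1c1cccc(c1[NH2:6])C(=[O:7])NNc1ccccc1Cl)C`

We start with the groups next to the metal, P4 and the alkyne carbons C2 and C5 on Au1, and we put the step on the board: `[Au+:1]<-1(<-[P:4](C(C)(C)C)(c2ccccc2-c2ccccc2)C(C)(C)C)<-[C:5](#[C:2]1c1cccc(c1[NH2:6])C(=[O:7])NNc1ccccc1Cl)C>>[Au:1](<-[P:4](C(C)(C)C)(c1c(-c2ccccc2)cccc1)C(C)(C)C)[C:2]1c2cccc(c2[NH2+:6][C:5]=1C)C(=[O:7])NNc1ccccc1Cl`

In the starting complex Au1 bears a biphenylyl di-tert-butylphosphine. C5 carries a methyl group and C2 carries an aryl ring, and on that ring N6 sits ortho to C2, with H6 on N6 and the carbonyl group of O7 on the neighbouring ring carbon. What happens here is the attack of an ortho heteroatom on an aryl alkyne bound to gold. As the drawing has it, C5-N6 forms while Au1-C5 breaks. Both geometries and energies were computed with OrbMol v2, a neural network potential. The complex carries one positive charge, with no counterion.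

The forecaster was given the drawing, the kind of step, the method and a note on the starting form, but no number. The forecaster took the phosphine as a strong donor that shielded the metal and stayed clear of the reacting edge. It judged the slippage of gold toward C2 to be the main motion, with C5, which carries the methyl, holding positive charge as N6 came in. It saw N6 as a weakly basic aniline nitrogen held back by its ring, the ortho carbonyl and the hydrogen bond to O7, and it saw an endo closure that had to bend the alkyne sharply, and both points argued for a real but middling barrier. It weighed a fully formed carbon-nitrogen sigma bond against charge localized on a quaternized N6, in a ring without pyrrole-type aromaticity. The hydrogen bond from the new ammonium to O7 seemed to it to rescue much of that, which pointed to a middling release of energy. It placed the saddle point early to central.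

Now we put the calculated path on the board, beginning with the new bond. C5-N6 runs from 2.27 Å at the saddle point to 1.50 Å after the step. The guess for C5-N6 at the transition state, 2.05 Å, turned out 0.22 Å too short. We turn next to the bond that goes. Au1-C5 moves from 2.28 Å through 2.73 Å at the transition state to 3.06 Å. The forecast of 2.75 Å for Au1-C5 in the transition structure lay 0.02 Å too long. Then we follow the metal along the alkyne. At the transition state Au1-C2 stands at 2.10 Å; it is 2.30 Å before the step and 2.06 Å after the step. C2-C5 comes to 1.26 Å in the transition state, against 1.23 Å before the step and 1.34 Å after the step. Before the step the angle Au1-C2-C5 is 74°, at the transition state 106°, after the step 127°. Last on the geometry, we look at H6 on N6 and O7 on the carbonyl group. At the saddle point the distance H6···O7 stands at 2.0 Å; it is 1.9 Å before the step and 2.2 Å after the step.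

Then we go to the energies. OrbMol v2 was fitted to ωB97M-V/def2-TZVPD; a small network trained at that level on similar steps corrected its electronic energies. Zero-point energy is left out of the electronic energies. Barriers count from the starting minimum, in gas-phase electronic energy, except where stated. We find a saddle point 15.2 kcal/mol above the start in electronic energy. The barrier belongs to one initial conformer. On the barrier in electronic energy the forecaster gave 12.0 kcal/mol, which is 3.2 kcal/mol too low. We also write down a free energy barrier of 15.3 kcal/mol at 298 K and one atmosphere (low modes treated after Grimme). Thermal terms were taken from the uncorrected potential. The second minimum sits 9.1 kcal/mol below the first in electronic energy. The guess of -7.0 kcal/mol for end minus start in electronic energy was 2.1 kcal/mol too high. That leaves an activation barrier of 24.3 kcal/mol in electronic energy for the way back. In free energy at 298 K, the end minus the start is -5.9 kcal/mol.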